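What could the forecaster see? The two drawn structures, the list of bonds that change, and the kind of calculation asked for. It saw no energy and no distance. I take the same seat and look at `CN(C[CH:9](O)[OH:4])[CH:5]=[O:8]>>CN(C[C:9](O)=[O:4])[CH2:5][OH:8]`.

I read the drawing myself. C9 holds H9 and two hydroxyl groups, and O4-H4 is one of them. C5 is the formyl carbon on nitrogen, doubly bonded to O8. In the product the former H9 sits on C5 and the former H4 sits on O8. So C9-H9 breaks and C5-H9 forms. O4-H4 breaks and O8-H4 forms. C9-O4 rises to a double bond, and C5-O8 drops to a single bond. Six atoms make the ring: C9, H9, C5, O8, H4, O4. That much I commit to.

Now the forecast. The forecaster pictured a hydride-like shift between the two carbons, helped by a proton relay between the two oxygens. It reasoned that protonating O8 should make C5 take up H9 more readily. It reasoned that deprotonating O4 should loosen H9 from C9. The forecaster argued that the nitrogen lone pair should make C5 a poor acceptor. It expected a high gas-phase barrier for such a shift, and it thought that the proton relay would trim it slightly. For C5-H9 the forecaster expected a long contact, nearly symmetric with its partner on the other carbon. It judged the proton shift to be cheaper and more advanced, so O4-H4 should be stretched. The forecaster thought that the driving force and the difficulty of the hydride step should offset each other. It therefore expected a transition state in the middle.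

Next, the geometry. The calculation gives 1.57 Å for C5-H9 and 1.05 Å for O8-H4 and 1.34 Å for C9-H9 and 1.49 Å for O4-H4 at the transition state.

I want bond orders too, and one convention comes with them: the bond orders are of Wiberg's kind, in the IAO basis and the charges are IAO charges, at B3LYP-D3(BJ)/def2-SVP on the data set's geometries. On the proton side, O4-H4 has made 76% of its change in bond order at the transition state, and O8-H4 has made 75% of its change in bond order. On the carbon side, C9-H9 has made 42% of its change in bond order, and C5-H9 has made 37% of its change in bond order. Across the ring, the four forming and breaking bonds have made 57% of their change in bond order on average. The calculation also gives a synchronicity of 0.79 at the transition state. The hydrogen between the carbons carries 0.01 e on H9 at the transition state, and the other one 0.34 e on H4.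

Now I need energies. The convention is this: unless something else is named, an energy here is an electronic energy at B3LYP-D3/TZVP in the gas phase, and a barrier is counted from the reactant as the data set optimised it on its own. The energies are the RGD1 data set's own, at B3LYP-D3/TZVP; the set assigned the saddle point to this reaction with a trained classifier and reports no path followed from it at a DFT level; bond orders and charges are ours, at B3LYP-D3(BJ)/def2-SVP on the data set's geometries. For the climb the calculation gives a barrier of 56.2 kcal/mol in electronic energy at B3LYP-D3/TZVP in the gas phase (above the reactant as the data set optimised it on its own). Between the two sides it gives a reaction energy of 3.6 kcal/mol in electronic energy at B3LYP-D3/TZVP in the gas phase (between the molecules of the two sides, each as the data set optimised it on its own). For the way back it gives a reverse barrier of 52.5 kcal/mol in electronic energy at B3LYP-D3/TZVP in the gas phase (above the product as the data set optimised it on its own).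

Now the verdicts, one at a time. On the height: the blind forecast of 39.0 kcal/mol for the barrier in electronic energy at B3LYP-D3/TZVP in the gas phase (above the reactant as the data set optimised it on its own) came out 17.2 kcal/mol too low. On the carbon contact: the blind forecast of 1.35 Å for C5-H9 at the transition state came out 0.22 Å too short. On the hydroxyl bond: the forecast of 1.15 Å for O4-H4 came out 0.34 Å too short. On the look of the saddle point: the blind forecast that the transition state would be central holds: this is a central transition state.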